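At the reactant end of the path every bond is still as drawn in the two starting molecules, a nitrone and a terminal alkyne. The step as drawn runs `C/[CH:8]=[N+:1](/C)[O-:7].FC(F)(F)[C:4]#[CH:2]>>C[C@H:8]1[N:1](C)[O:7][C:4](C(F)(F)F)=[CH:2]1`. The step drawn here, read from left to right, is a 1,3-dipolar cycloaddition of a nitrone to an alkyne.

In the nitrone, C8 is joined to N1 by a double bond, and N1 is joined to O7 by a single bond. The drawing places a formal positive charge on N1 and a formal negative charge on O7. C8 carries one methyl group and one hydrogen, N1 carries a second methyl group, and O7 has N1 as its sole neighbour. In the alkyne, a triple bond joins C2 and C4. C2 is the terminal carbon and carries one hydrogen. C4 carries the trifluoromethyl group, so the carbon of that group stands directly next to the reacting carbon, with its three fluorine atoms one bond further out.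

Two new bonds link the molecules. C8-C2 forms between the methyl-bearing carbon of the nitrone and the hydrogen-bearing carbon of the alkyne. O7-C4 forms between the oxygen of the nitrone and the alkyne carbon that bears the trifluoromethyl group. Within the old skeletons, C8-N1 drops to a single bond. C2-C4, drawn triple in the alkyne, is drawn double in the product. N1-O7 is drawn as a single bond on both sides, and the formal charges on N1 and O7 are absent from the product.

In the product `C[C@@H:8]1[CH:2]=[C:4](C(F)(F)F)[O:7][N:1]1C`, the atoms C8, N1, O7, C4 and C2 make up a five-membered ring. N1 keeps its methyl group and now has C8 and O7 as its ring neighbours. C4 carries the trifluoromethyl group and O7, and C2 keeps its hydrogen. C2 stands between C8 and C4 in the ring, which places the methyl-bearing carbon and the trifluoromethyl-bearing carbon on either side of it. C8 now has four different neighbours, namely hydrogen, the methyl group, N1 and C2, and it is drawn with one defined configuration. At the saddle point the reacting atoms form a ring of five atoms. The drawings fix the two ends of the path; where the saddle point stands between them is a question for the calculation.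

A bond's progress is the share made of its change in Wiberg bond order from end to end of the path; the energies, electronic, in the gas phase, at B3LYP-D3(BJ)/def2-SVP, count from the complex of the two partners. 11.2 kcal/mol is the barrier, -46.3 kcal/mol the reaction energy. At the saddle point C8-C2 measures 2.23 Å (bond order 0.32) and O7-C4 measures 2.10 Å (bond order 0.30). 29%: so far, on the mean, the two forming bonds have come at the saddle point; over 223 steps of the class, computed alike, the median is 31%, and the middle eight tenths run from 28% to 33%: this step lies at the lower edge of that span, within a point of its end. Of these steps the half with a reaction energy of -43.3 kcal/mol or under has its saddle points at a median of 29%, the other half at 32%: in this class the bonds have come less far at the saddle points of the more downhill steps; this step is of the more downhill half. Its class beside two others computed alike, in the order of their median reaction energies; each gives that median and the median of how far the bonds have come at the saddle points: this step's class, 223 steps: -43.3 kcal/mol, 31%; a 6 pi electrocyclic ring closure, 174 steps: -22.7 kcal/mol, 40%; an electrocyclic ring opening of a cyclobutene, 210 steps: -9.5 kcal/mol, 45%. In this step's class the bonds have come within 3 points of the class's median in eight of ten or more of the steps: so much to allow for on a next step of the class; less far the more downhill that next step is.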